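`C[C@@H:8](c1ccc(F)cc1)[CH2:1][O:7][CH:4]=[O:5]`

A: Start at C8. It carries H8, a methyl group and a para-fluorophenyl ring. Its neighbour C1 is a methylene bonded to O7 of a formate group, and C4 of that group bears the carbonyl oxygen O5.

B: Write the step out.

A: Written out, the step is `C[C@@H:8](c1ccc(F)cc1)[CH2:1][O:7][CH:4]=[O:5]>>C[C:8](c1ccc(F)cc1)=[CH2:1].[O:7]=[CH:4][OH:5]`.

B: Which bonds change?

A: H8-O5 forms, H8-C8 breaks and C1-O7 breaks. C8-C1 rises to a double bond, O7-C4 rises to a double bond and C4-O5 drops to a single bond. At the transition state the reacting atoms form a ring of six atoms.

A: As drawn, from left to right, this step is an ester pyrolysis (syn elimination of an acid from a carboxylic or carbonic ester).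

B: What would a forecaster expect who saw only the structures?

A: The forecaster reasoned that primary C1 would give no stabilization to positive charge there, which should keep the barrier from dropping much. It reasoned that taking H8 from a tertiary benzylic carbon should stabilize the transition state modestly through the developing double bond and its conjugation with the ring. For the overall step, the forecaster reasoned that the bonds lost and gained would leave things between balanced and mildly uphill. It expected conjugation of the alkene with the ring to help, and it guessed that the products would lie above the reactant.

B: Now the calculation.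

A: For the numbers, what follows is electronic energy at ωB97M-V/def2-TZVP on geometries from B3LYP-D3(BJ)/def2-SVP in the gas phase wherever nothing else is named, with each barrier counted from the reactant at its lowest located minimum. The saddle point stands at a barrier in electronic energy above the reactant at its lowest located minimum at ωB97M-V/def2-TZVP//B3LYP-D3(BJ)/def2-SVP in the gas phase that comes to 53.7 kcal/mol. The blind forecast of 41.0 kcal/mol for the barrier in electronic energy above the reactant at its lowest located minimum at ωB97M-V/def2-TZVP//B3LYP-D3(BJ)/def2-SVP in the gas phase lies 12.7 kcal/mol under the calculated value.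

B: Does the path offer another starting point?

A: It does: the calculation also holds a barrier in electronic energy above the minimum at the reactant end of the path at ωB97M-V/def2-TZVP//B3LYP-D3(BJ)/def2-SVP in the gas phase that comes to 53.8 kcal/mol.

B: And with the same geometries at other levels?

A: Keeping the structures of the saddle point and of the minima on both sides as B3LYP-D3(BJ)/def2-SVP gave them, the barrier in electronic energy above the reactant at its lowest located minimum in the gas phase is 49.1 kcal/mol at B3LYP-D3(BJ)/def2-SVP, 56.1 kcal/mol at M06-2X/def2-TZVP, 53.3 kcal/mol at ωB97X-D/6-311+G(d,p) and 53.7 kcal/mol at ωB97M-V/def2-TZVP.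

B: What are the shifts from the geometry's own level?

A: In electronic energy in the gas phase, the change from B3LYP-D3(BJ)/def2-SVP to M06-2X/def2-TZVP//B3LYP-D3(BJ)/def2-SVP raises the barrier, counted from the reactant at its lowest located minimum, by 7.0 kcal/mol. Beside it, in electronic energy in the gas phase, the change from B3LYP-D3(BJ)/def2-SVP to ωB97X-D/6-311+G(d,p)//B3LYP-D3(BJ)/def2-SVP raises the barrier, counted from the reactant at its lowest located minimum, by 4.2 kcal/mol.

B: Where does the step lead?

A: The step carries an 8.4 kcal/mol reaction energy in electronic energy between the minima at the two ends of the path at ωB97M-V/def2-TZVP//B3LYP-D3(BJ)/def2-SVP in the gas phase. Next comes a 7.3 kcal/mol reaction energy in electronic energy between the minima at the two ends of the path at B3LYP-D3(BJ)/def2-SVP in the gas phase. Last stands a 14.8 kcal/mol reaction energy in electronic energy between the separate, relaxed molecules of the two sides at ωB97M-V/def2-TZVP//B3LYP-D3(BJ)/def2-SVP in the gas phase. The blind forecast of 10.0 kcal/mol for the reaction energy in electronic energy between the separate, relaxed molecules of the two sides at ωB97M-V/def2-TZVP//B3LYP-D3(BJ)/def2-SVP in the gas phase lies 4.8 kcal/mol under the calculated value.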